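`C[S@:1](=[O:2])[S:7][CH:3](c1ccoc1)c1ccoc1`

Sulfur S1 carries a methyl group and the oxygen O2, and it is bonded to another sulfur, S7. S7 is bonded to C3, which bears H3 and two furan rings. The step as drawn is `C[S@:1](=[O:2])[S:7][CH:3](c1ccoc1)c1ccoc1>>C[S:1][OH:2].c1cc([C:3](c2ccoc2)=[S:7])co1`.

The step drawn here, read from left to right, is a syn elimination of a thiosulfinate over five centres, giving a thiocarbonyl compound and a sulfenic acid.

The H3-O2 bond forms, and H3-C3 and S7-S1 break. C3-S7 rises to a double bond, and S1-O2 drops to a single bond. The atoms H3, O2, S1, S7 and C3 form a ring of five atoms at the transition state.

The forecaster reasoned that the sulfur-sulfur bond should be cheap to stretch. It also expected the sulfinyl oxygen to act as a good internal base. The forecaster thought the two furyl rings would conjugate with the developing thiocarbonyl group and would spread charge at C3. The forecaster judged that cleaving a sulfur-sulfur bond should give a lower barrier than cleaving the carbon-sulfur bond of a sulfoxide elimination. For the energy balance, the forecaster reasoned that a strong carbon-hydrogen bond and a weak sulfur-sulfur bond would be traded for a strong oxygen-hydrogen bond and a carbon-sulfur pi bond. It expected the lost sulfur-oxygen double-bond character to cost something and the conjugation in the thiocarbonyl product to give some stability back. The forecaster concluded that the step should be uphill in electronic energy.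

For the discussion of energies, unless the sentence names something else, read every energy as electronic energy at ωB97M-V/def2-TZVP on geometries from B3LYP-D3(BJ)/def2-SVP in the gas phase and every barrier as measured from the reactant at its lowest located minimum. The calculation places the saddle point at a barrier of 25.1 kcal/mol in electronic energy above the reactant at its lowest located minimum at ωB97M-V/def2-TZVP//B3LYP-D3(BJ)/def2-SVP in the gas phase. The blind forecast of 26.0 kcal/mol for the barrier in electronic energy above the reactant at its lowest located minimum at ωB97M-V/def2-TZVP//B3LYP-D3(BJ)/def2-SVP in the gas phase turned out 0.9 kcal/mol too high, which counts as a hit.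

This saddle point can be counted from two starting points. Taken from the end of the path itself, it stands at a barrier of 24.8 kcal/mol in electronic energy above the minimum at the reactant end of the path at ωB97M-V/def2-TZVP//B3LYP-D3(BJ)/def2-SVP in the gas phase.

The next variable is the level of theory. Keeping the structures of the saddle point and of the minima on both sides as B3LYP-D3(BJ)/def2-SVP gave them, the barrier in electronic energy above the reactant at its lowest located minimum in the gas phase is 13.4 kcal/mol at B3LYP-D3(BJ)/def2-SVP, 16.8 kcal/mol at B3LYP-D3(BJ)/6-31G(d), 21.1 kcal/mol at B3LYP-D3(BJ)/def2-TZVP, 13.6 kcal/mol at PBE0-D3(BJ)/def2-SVP and 25.1 kcal/mol at ωB97M-V/def2-TZVP. Each shift can also be stated against the level of the geometry. First, set against B3LYP-D3(BJ)/def2-SVP, B3LYP-D3(BJ)/6-31G(d)//B3LYP-D3(BJ)/def2-SVP raises the barrier, counted from the reactant at its lowest located minimum, by 3.4 kcal/mol; both barriers are in electronic energy in the gas phase. Next, set against B3LYP-D3(BJ)/def2-SVP, B3LYP-D3(BJ)/def2-TZVP//B3LYP-D3(BJ)/def2-SVP raises the barrier, counted from the reactant at its lowest located minimum, by 7.7 kcal/mol; both barriers are in electronic energy in the gas phase. Finally, set against B3LYP-D3(BJ)/def2-SVP, PBE0-D3(BJ)/def2-SVP//B3LYP-D3(BJ)/def2-SVP moves the barrier, counted from the reactant at its lowest located minimum, by 0.2 kcal/mol: the two values count as about the same; both barriers are in electronic energy in the gas phase.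

The continuum models come last. The barrier, counted from the reactant at its lowest located minimum, rises by 1.3 kcal/mol on the way from the gas phase into a conductor-like polarizable continuum model of acetonitrile, at B3LYP-D3(BJ)/def2-SVP, in electronic energy. The barrier, counted from the reactant at its lowest located minimum, moves by 0.7 kcal/mol on the way from the gas phase into a conductor-like polarizable continuum model of toluene, at B3LYP-D3(BJ)/def2-SVP, in electronic energy: the two values count as about the same. The barrier, counted from the reactant at its lowest located minimum, moves by 0.4 kcal/mol on the way from the gas phase into the SMD (solvation model based on density) continuum model of toluene, at B3LYP-D3(BJ)/def2-SVP, in electronic energy: the two values count as about the same.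

The step leads on to its products. The path shows a reaction energy of 6.2 kcal/mol in electronic energy between the minima at the two ends of the path at ωB97M-V/def2-TZVP//B3LYP-D3(BJ)/def2-SVP in the gas phase. The same path also has a reaction energy of -5.5 kcal/mol in electronic energy between the minima at the two ends of the path at B3LYP-D3(BJ)/def2-SVP in the gas phase. The two sides have a reaction energy of 13.2 kcal/mol in electronic energy between the separate, relaxed molecules of the two sides at ωB97M-V/def2-TZVP//B3LYP-D3(BJ)/def2-SVP in the gas phase. The blind forecast of 6.0 kcal/mol for the reaction energy in electronic energy between the separate, relaxed molecules of the two sides at ωB97M-V/def2-TZVP//B3LYP-D3(BJ)/def2-SVP in the gas phase turned out 7.2 kcal/mol too low.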